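What has to change for `N/[C:3](O)=[CH:5]/[CH:7]=O` to become `N[CH:3](O)[CH:5]=[C:7]=O`? One bond is made and one is broken. C3-H7 forms, and C7-H7 breaks. The hydrogen H7 starts on the aldehyde carbon C7 and ends on C3, the carbon that carries the amino group and the hydroxyl group. Between these two carbons stands C5. As drawn, C3-C5 drops to a single bond, while C7-C5 rises to a double bond, so that C7 ends up doubly bonded to C5 on one side and to its oxygen on the other. The labelled reaction is `N/[C:3](O)=[CH:5]/[CH:7]=O>>N[CH:3](O)[CH:5]=[C:7]=O`.

What does the saddle point look like? The reacting atoms H7, C3, C5 and C7 form a ring of four atoms there, with the hydrogen passing from one end of the carbon chain to the other.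

How high is the climb, and how does its value depend on the level named with it? A convention has to be fixed beforehand: the level is B3LYP-D3(BJ)/def2-SVP in the gas phase and the energies are given in electronic energy, unless something else is named; a barrier is counted from the minimum at the reactant end of the path. All other levels are single points on the structures optimised there.

What does the geometry's own level say of this hydrogen shift? The calculation finds a 56.0 kcal/mol barrier in electronic energy above the minimum at the reactant end of the path at B3LYP-D3(BJ)/def2-SVP in the gas phase. What remains once the dispersion term is left out of the name? The single points yield a 56.4 kcal/mol barrier in electronic energy above the minimum at the reactant end of the path at B3LYP/def2-SVP//B3LYP-D3(BJ)/def2-SVP in the gas phase. And with the other level's name attached? Here the step has a 58.2 kcal/mol barrier in electronic energy above the minimum at the reactant end of the path at M06-2X/def2-TZVP//B3LYP-D3(BJ)/def2-SVP in the gas phase.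

Where does the product end lie against the reactant end? The geometry's own level gives a reaction energy in electronic energy between the minima at the two ends of the path at B3LYP-D3(BJ)/def2-SVP in the gas phase that comes to 21.7 kcal/mol. Next comes a reaction energy in electronic energy between the minima at the two ends of the path at B3LYP/def2-SVP//B3LYP-D3(BJ)/def2-SVP in the gas phase that comes to 21.5 kcal/mol. The third level brings a reaction energy in electronic energy between the minima at the two ends of the path at M06-2X/def2-TZVP//B3LYP-D3(BJ)/def2-SVP in the gas phase that comes to 15.7 kcal/mol.

What are the shifts of the barrier against the geometry's own level? In the same order, going from B3LYP-D3(BJ)/def2-SVP to B3LYP/def2-SVP//B3LYP-D3(BJ)/def2-SVP, in electronic energy in the gas phase, moves the barrier, counted from the minimum at the reactant end of the path, by 0.4 kcal/mol, which counts as about the same. For the remaining level, going from B3LYP-D3(BJ)/def2-SVP to M06-2X/def2-TZVP//B3LYP-D3(BJ)/def2-SVP, in electronic energy in the gas phase, raises the barrier, counted from the minimum at the reactant end of the path, by 2.2 kcal/mol.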